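`C1[CH2:8][C@H:1]2[O:4][C@@H:7]12`

Three bonds have to be dealt with as drawn: C8-C7 forms, C8-C1 breaks, and C1-C7 breaks. The starting material `C1[CH2:8][C@H:1]2[O:4][C@@H:7]12` is a four-membered carbon ring that shares one edge, the one between C1 and C7, with an epoxide whose oxygen is O4. In the product `C1[CH2:8][CH:7]1[O+:4]=[CH-:1]` that bicycle is gone. C8 has let go of C1 and is attached to C7, which leaves a cyclopropane ring with O4 hanging from C7. C1 keeps a single neighbour, O4, and is drawn with a negative formal charge next to a positive oxygen; C1-O4 gains double-bond character as drawn.

Put simply, a methylene group migrates from one epoxide carbon to the other while the carbon-carbon edge of the epoxide opens. At the saddle point three of the four labelled atoms form a ring, and one of the changing bonds lies outside that ring.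

For a chemist thinking about whether this ring contraction matters, the questions are plain. How high is the barrier for tearing two carbon-carbon bonds out of this small bicycle? How costly is the charge-separated product relative to the epoxide? And how far does the answer depend on the level chosen for the energy?

A word on conventions comes before any energy: what follows is electronic energy at B3LYP-D3(BJ)/def2-SVP in the gas phase wherever nothing else is named, with each barrier counted from the minimum at the reactant end of the path. All stationary points were optimised at that level, and every other level is a single-point energy on those structures.

At the geometry's own level the climb comes out as an 80.7 kcal/mol barrier in electronic energy above the minimum at the reactant end of the path at B3LYP-D3(BJ)/def2-SVP in the gas phase. The product side is described by a 48.6 kcal/mol reaction energy in electronic energy between the minima at the two ends of the path at B3LYP-D3(BJ)/def2-SVP in the gas phase.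

Next, the same functional and basis set with the dispersion correction left out. Here the calculation finds an 81.1 kcal/mol barrier in electronic energy above the minimum at the reactant end of the path at B3LYP/def2-SVP//B3LYP-D3(BJ)/def2-SVP in the gas phase, beside a 48.5 kcal/mol reaction energy in electronic energy between the minima at the two ends of the path at B3LYP/def2-SVP//B3LYP-D3(BJ)/def2-SVP in the gas phase. As for the shift, going from B3LYP-D3(BJ)/def2-SVP to B3LYP/def2-SVP//B3LYP-D3(BJ)/def2-SVP, in electronic energy in the gas phase, moves the barrier, counted from the minimum at the reactant end of the path, by 0.3 kcal/mol, which counts as about the same.

Then come the two levels with the other basis set. One of them yields a 77.4 kcal/mol barrier in electronic energy above the minimum at the reactant end of the path at M06-2X/def2-TZVP//B3LYP-D3(BJ)/def2-SVP in the gas phase, and for the product a 48.8 kcal/mol reaction energy in electronic energy between the minima at the two ends of the path at M06-2X/def2-TZVP//B3LYP-D3(BJ)/def2-SVP in the gas phase. Against the starting level, going from B3LYP-D3(BJ)/def2-SVP to M06-2X/def2-TZVP//B3LYP-D3(BJ)/def2-SVP, in electronic energy in the gas phase, lowers the barrier, counted from the minimum at the reactant end of the path, by 3.3 kcal/mol.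

The remaining level returns a 78.5 kcal/mol barrier in electronic energy above the minimum at the reactant end of the path at ωB97M-V/def2-TZVP//B3LYP-D3(BJ)/def2-SVP in the gas phase, along with a 48.9 kcal/mol reaction energy in electronic energy between the minima at the two ends of the path at ωB97M-V/def2-TZVP//B3LYP-D3(BJ)/def2-SVP in the gas phase. For this final pairing, going from B3LYP-D3(BJ)/def2-SVP to ωB97M-V/def2-TZVP//B3LYP-D3(BJ)/def2-SVP, in electronic energy in the gas phase, lowers the barrier, counted from the minimum at the reactant end of the path, by 2.2 kcal/mol.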